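`C[C:8]#[N+:3][S-:9].CO[CH:2]=[CH2:4]`

As someone who makes molecules, I start with the bonds. C8-C4 forms and S9-C2 forms; those are the two new bonds, and no bond breaks outright. C4-C2 drops to a single bond. C8-N3 is drawn triple in `C[C:8]#[N+:3][S-:9]` and double in `CO[C@@H:2]1[CH2:4][C:8](C)=[N:3][S:9]1`. The methyl-bearing C8 of `C[C:8]#[N+:3][S-:9]` joins the methylene end C4 of `[CH2:4]=[CH:2]OC`, and the sulfur S9 joins C2, the carbon that carries the methoxy group. The ring in `CO[C@@H]1CC(C)=NS1` has five atoms.

What I want from a computation is a number for how hard this step is. One saddle point can be quoted in several ways, though, and that leaves plain questions. How high is the barrier? From which starting point is it counted? How far does the number move with the method, on the same geometries? And what happens to it once a continuum solvent is switched on?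

The level is ωB97M-V/def2-TZVP//B3LYP-D3(BJ)/def2-SVP in the gas phase and the energies are given in electronic energy, unless something else is named; a barrier is counted from the separated molecules. With the two molecules apart, the calculation finds a barrier in electronic energy above the separated molecules at ωB97M-V/def2-TZVP//B3LYP-D3(BJ)/def2-SVP in the gas phase that comes to 9.1 kcal/mol.

The path itself begins at a minimum at its reactant end. That minimum is a starting point of its own, and the same saddle point has a barrier in electronic energy above the complex of the two partners at ωB97M-V/def2-TZVP//B3LYP-D3(BJ)/def2-SVP in the gas phase that comes to 14.7 kcal/mol. I can also ask how far apart the two zeros lie with the method used for the geometries. Counted from the complex of the two partners the barrier in electronic energy at B3LYP-D3(BJ)/def2-SVP in the gas phase is 6.9 kcal/mol higher than counted from the separated molecules. The depth of the complex is no sharp number here: in a double-zeta basis close partners borrow each other's basis functions, and that lowers both the complex and the transition state by a few kcal/mol against the separated molecules.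

Now back to the separated molecules as the zero, and on to the method, which is the next thing to vary. With the saddle point and the minima on both sides kept as optimised at B3LYP-D3(BJ)/def2-SVP, the barrier in electronic energy above the separated molecules in the gas phase comes to 3.8 kcal/mol at B3LYP-D3(BJ)/def2-SVP, 6.1 kcal/mol at B3LYP-D3(BJ)/def2-TZVP, 10.3 kcal/mol at M06-2X/def2-TZVP, 10.1 kcal/mol at ωB97X-D/def2-TZVP and 9.1 kcal/mol at ωB97M-V/def2-TZVP. Each of these can then be read against the method that produced the geometries. Step by step, set against B3LYP-D3(BJ)/def2-SVP, B3LYP-D3(BJ)/def2-TZVP//B3LYP-D3(BJ)/def2-SVP raises the barrier, counted from the separated molecules, by 2.3 kcal/mol, both in electronic energy in the gas phase. Next, set against B3LYP-D3(BJ)/def2-SVP, M06-2X/def2-TZVP//B3LYP-D3(BJ)/def2-SVP raises the barrier, counted from the separated molecules, by 6.5 kcal/mol, both in electronic energy in the gas phase. And set against B3LYP-D3(BJ)/def2-SVP, ωB97X-D/def2-TZVP//B3LYP-D3(BJ)/def2-SVP raises the barrier, counted from the separated molecules, by 6.3 kcal/mol, both in electronic energy in the gas phase.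

Last comes the solvent, applied with two continuum models for each of two liquids. Going from the gas phase to a conductor-like polarizable continuum model of acetonitrile at B3LYP-D3(BJ)/def2-SVP, in electronic energy, raises the barrier, counted from the separated molecules, by 2.6 kcal/mol, and going from the gas phase to the SMD (solvation model based on density) continuum model of acetonitrile at B3LYP-D3(BJ)/def2-SVP, in electronic energy, raises the barrier, counted from the separated molecules, by 3.0 kcal/mol. Going from the gas phase to a conductor-like polarizable continuum model of toluene at B3LYP-D3(BJ)/def2-SVP, in electronic energy, raises the barrier, counted from the separated molecules, by 1.4 kcal/mol, and going from the gas phase to the SMD (solvation model based on density) continuum model of toluene at B3LYP-D3(BJ)/def2-SVP, in electronic energy, raises the barrier, counted from the separated molecules, by 2.1 kcal/mol.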